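The chain to look at is `CCC[C:11](/[CH:7]=[CH:8]\[CH:3]=[CH:2]/[CH:6]=[CH2:4])=[CH2:9]>>CCC/[C:11]1=[CH:7]/[CH:8]=[CH:3]\[CH:2]=[CH:6]/[CH2:4][CH2:9]1`. The reacting atoms are its two ends, C4 and C9, and each is an unsubstituted methylene carbon. The propyl group stands on C11, directly next to C9. C6, the neighbour of C4, bears only hydrogen, so the two ends differ in what sits beside them. The step drawn here, read from left to right, is an 8 pi electrocyclic ring closure of an octatetraene. The barrier is counted from the lowest conformer of the tetraene; the reactant end of the computed path is a coiled form of the chain that lies above that conformer, so a height counted from that end is smaller and is not the barrier of the reaction.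

What has to change? C4-C9 forms, and the drawn product `CCC/[C:11]1=[CH:7]/[CH:8]=[CH:3]\[CH:2]=[CH:6]/[CH2:4][CH2:9]1` holds an eight-membered ring. Along the chain, C11-C9, C8-C7, C2-C3 and C4-C6 each drop to a single bond, whereas C7-C11, C3-C8 and C6-C2 each rise to a double bond.

How close are the two ends at the saddle point? The optimised structure has a C4-C9 distance of 2.36 Å at the transition state, and the closed ring has a C4-C9 distance of 1.53 Å at the product end of the path. Bond orders are Wiberg bond orders in the IAO basis and charges are IAO charges, at B3LYP-D3(BJ)/def2-SVP. How much bonding spans that gap? The calculation assigns a C4-C9 bond order of 0.28 at the transition state, and C4-C9 has covered 24% of the way to its product bond order.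

What about the chain itself? The bonds drawn double in the tetraene carry a C11-C9 bond order of 1.54 and a C8-C7 bond order of 1.53, and the other two carry a C2-C3 bond order of 1.51 and a C4-C6 bond order of 1.57. The bonds drawn single there show a C7-C11 bond order of 1.29, a C3-C8 bond order of 1.32 and a C6-C2 bond order of 1.32.

Does the propyl group beside C9 leave a mark on the charges of the two ends? The calculation places a charge of -0.26 e on C4 at the reactant end of the path and a charge of -0.27 e on C9. At the saddle point the same atoms hold a charge of -0.25 e on C4 at the transition state and a charge of -0.26 e on C9.

Where does this structure lie between reactant and product? In this step, the saddle point is early.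

How high is the climb to it? Unless something else is named, barriers are counted from the reactant at its lowest located minimum and given in electronic energy, in the gas phase, at ωB97M-V/def2-TZVP//B3LYP-D3(BJ)/def2-SVP. The calculation gives a barrier of 13.4 kcal/mol in electronic energy above the reactant at its lowest located minimum at ωB97M-V/def2-TZVP//B3LYP-D3(BJ)/def2-SVP in the gas phase.

And where does the step end? The ring closure comes out with a reaction energy of -17.8 kcal/mol in electronic energy between the reactant and the product, each at its lowest located minimum at ωB97M-V/def2-TZVP//B3LYP-D3(BJ)/def2-SVP in the gas phase.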